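Two bonds have to form, one at each end of the nitrogen chain, and the drawn reaction shows me where the labels sit: `C=CC[N:9]=[N+:1]=[N-:3].C/[CH:4]=[CH:8]/CO>>C=CC[N:9]1[N:1]=[N:3][C@H:4](C)[C@H:8]1CO`. I call this pairing path 2: N9-C8 forms and N3-C4 forms. Now the partners, one at a time. The nitrogen chain is `C=CC[N:9]=[N+:1]=[N-:3]`, with N9 carrying the allyl group, N1 in the middle and N3 at the open end. The other molecule is `C/[CH:4]=[CH:8]/CO`, where C4 carries the methyl group, C8 carries the hydroxymethyl group, and a double bond joins the two. Path 2 ends in `C=CCN1N=N[C@H](C)[C@H]1CO`.

The same two molecules can also pair the other way: `C=CC[N:9]=[N+:1]=[N-:3].C/[CH:4]=[CH:8]/CO>>C=CC[N:9]1[N:1]=[N:3][C@H:8](CO)[C@H:4]1C`. I call this path 1: N9-C4 forms and N3-C8 forms. Its product is `C=CCN1N=N[C@H](CO)[C@H]1C`.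

Now I write down what both paths share. C4-C8 drops to a single bond. N9-N1 drops to a single bond. Each product has a ring of five atoms, made of N9, N1, N3, C4 and C8. At each transition state the reacting atoms form a ring of five atoms too. What differs is the pairing alone. On path 2 the carbon with the hydroxymethyl group ends up on N9, next to the allyl group. On path 1 the carbon with the methyl group ends up there.

That gives me a fork and some open questions. How far have the new bonds come at each transition state? How high is each barrier? Which atoms carry different charge at the two transition states? I take them in that order.

For the bookkeeping, charges are IAO charges and bond orders are Wiberg bond orders in the IAO basis, at B3LYP-D3(BJ)/def2-SVP. I start with path 2. There, N9-C8 has made 32% of its change in bond order at the transition state of path 2, and N3-C4 has made 37% of its change in bond order. Next I turn to path 1. Here, N9-C4 has made 31% of its change in bond order at the transition state of path 1, and N3-C8 has made 35% of its change in bond order. Where do these saddle points stand along their paths? The transition state is early in both paths.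

Energies come next. The setting, unless another is named: electronic energy, ωB97M-V/def2-TZVP//B3LYP-D3(BJ)/def2-SVP, the gas phase, with a barrier measured from the separated molecules. I look at the two products before the barriers. Setting the two products side by side, the reaction energy in electronic energy between the separate, relaxed molecules of the two sides at ωB97M-V/def2-TZVP//B3LYP-D3(BJ)/def2-SVP in the gas phase on path 1, -34.9 kcal/mol, and that on path 2, -35.1 kcal/mol, are about the same.

Now the barriers. From path 1 to path 2 the barrier in electronic energy above the separated molecules at ωB97M-V/def2-TZVP//B3LYP-D3(BJ)/def2-SVP in the gas phase goes down by 1.3 kcal/mol, from 19.0 kcal/mol to 17.7 kcal/mol. That settles the fork in this calculation: path 2 is favoured over path 1, of the paths computed. One more pair of barriers belongs beside these. The barrier in electronic energy above the separated molecules at B3LYP-D3(BJ)/def2-SVP in the gas phase on path 1, 11.5 kcal/mol, and that on path 2, 10.8 kcal/mol, are about the same.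

What sets the two transition states apart in charge? I go through the four atoms that form the new bonds. The two carbons on path 2 carry -0.11 e on C8 at the transition state of path 2 and -0.13 e on C4. The same two carbons on path 1 carry -0.08 e on C4 at the transition state of path 1 and -0.16 e on C8. Then I look at N9, the nitrogen with the allyl group. The charge on N9 at the transition state of path 1, -0.20 e, is more positive than that at the transition state of path 2, -0.23 e. At the open end of the chain sits N3. The charge on N3 at the transition state of path 1, -0.21 e, is more negative than that at the transition state of path 2, -0.17 e.

Does the charge on N3 at the transition state go along with the barrier here?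

In this pair the lower barrier in electronic energy above the separated molecules at ωB97M-V/def2-TZVP//B3LYP-D3(BJ)/def2-SVP in the gas phase goes with the less negative charge on N3 at the transition state.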